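`C/[N:6]=[C:7](\C(F)(F)F)[N:1]=[N+:8]=[N-:3]`

In the open-chain reactant a methyl group stands on N6, and N6 is double-bonded to C7. C7 carries the trifluoromethyl group and, as its third neighbour, N1, the first atom of an azide group whose chain runs N1, N8, N3, with a formal positive charge on N8 and a formal negative charge on N3. The step as drawn is `C/[N:6]=[C:7](\C(F)(F)F)[N:1]=[N+:8]=[N-:3]>>C[n:6]1[c:7](C(F)(F)F)[n:1][n:8][n:3]1`. The step drawn here, read from left to right, is an azide-tetrazole ring closure.

N6-N3 is the new bond. C7-N1 gains double-bond character, and N6-C7 and N1-N8 each drop to a single bond. The product is a five-membered ring of four nitrogen atoms and one carbon atom, with the methyl group and the trifluoromethyl group on neighbouring ring atoms.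

The saddle point and the minima on both sides were optimised at B3LYP-D3(BJ)/def2-SVP, the geometry's own level; every other level named here is a single point on those geometries. The level is B3LYP-D3(BJ)/def2-SVP in the gas phase and the energies are given in electronic energy, unless something else is named; a barrier is counted from the reactant at its lowest located minimum. How high is the saddle point of this closure, and how much does that number depend on the level? And what does each level give for the energy of the whole step?

The comparison opens with a change of basis set alone: going from B3LYP-D3(BJ)/def2-SVP to B3LYP-D3(BJ)/def2-TZVP//B3LYP-D3(BJ)/def2-SVP, in electronic energy in the gas phase, moves the barrier, counted from the reactant at its lowest located minimum, by 0.5 kcal/mol, which counts as about the same. The next level changes the functional and the basis set at once: going from B3LYP-D3(BJ)/def2-SVP to M06-2X/6-311+G(d,p)//B3LYP-D3(BJ)/def2-SVP, in electronic energy in the gas phase, raises the barrier, counted from the reactant at its lowest located minimum, by 2.4 kcal/mol. The third keeps the basis set of the geometry's own level and changes the functional: going from B3LYP-D3(BJ)/def2-SVP to PBE0-D3(BJ)/def2-SVP//B3LYP-D3(BJ)/def2-SVP, in electronic energy in the gas phase, moves the barrier, counted from the reactant at its lowest located minimum, by 0.4 kcal/mol, which counts as about the same. The fourth again changes both: going from B3LYP-D3(BJ)/def2-SVP to ωB97X-D/def2-TZVP//B3LYP-D3(BJ)/def2-SVP, in electronic energy in the gas phase, raises the barrier, counted from the reactant at its lowest located minimum, by 1.6 kcal/mol.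

Now the barriers themselves, in the same order of levels, with the geometry's own level at the head: the barrier in electronic energy above the reactant at its lowest located minimum in the gas phase, always with the saddle point and the minima on both sides as optimised at B3LYP-D3(BJ)/def2-SVP, comes to 14.6 kcal/mol at B3LYP-D3(BJ)/def2-SVP, 15.1 kcal/mol at B3LYP-D3(BJ)/def2-TZVP, 17.1 kcal/mol at M06-2X/6-311+G(d,p), 15.1 kcal/mol at PBE0-D3(BJ)/def2-SVP and 16.2 kcal/mol at ωB97X-D/def2-TZVP.

There remains the energy of the whole step, from the open chain to the ring. The closure carries a reaction energy in electronic energy between the separate, relaxed molecules of the two sides at B3LYP-D3(BJ)/def2-SVP in the gas phase that comes to -15.4 kcal/mol. With the basis set changed, the same two structures have a reaction energy in electronic energy between the separate, relaxed molecules of the two sides at B3LYP-D3(BJ)/def2-TZVP//B3LYP-D3(BJ)/def2-SVP in the gas phase that comes to -14.5 kcal/mol. Those minima also carry a reaction energy in electronic energy between the separate, relaxed molecules of the two sides at M06-2X/6-311+G(d,p)//B3LYP-D3(BJ)/def2-SVP in the gas phase that comes to -19.3 kcal/mol. Next in the series stands a reaction energy in electronic energy between the separate, relaxed molecules of the two sides at PBE0-D3(BJ)/def2-SVP//B3LYP-D3(BJ)/def2-SVP in the gas phase that comes to -20.4 kcal/mol. The series closes with a reaction energy in electronic energy between the separate, relaxed molecules of the two sides at ωB97X-D/def2-TZVP//B3LYP-D3(BJ)/def2-SVP in the gas phase that comes to -20.4 kcal/mol.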